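`[H]/N=C\[CH:4]=[CH:6]/[C:9](C)=[C:1]=O`

As drawn, an imine carbon sits on C4, one hydrogen each on C4 and C6, a methyl group on C9 and a doubly bonded oxygen on C1: `[H]/N=C\[CH:4]=[CH:6]/[C:9](C)=[C:1]=O>>[H]/N=C\[CH:4]1[C:1](=O)[C:9](C)=[CH:6]1`.

The bonds that change in this step: a carbon-carbon bond forms, a carbon-carbon single bond becomes a double bond and two carbon-carbon double bonds become single bonds; the members of its class, steps that start from one molecule, drawn from a public data set and recomputed here, share this pattern. In the steps of one class the same bonds change and the same ones share an atom; the members have at most 10 non-hydrogen atoms.

The reactant is an open chain of three linked units: a terminal imine whose nitrogen carries a hydrogen, an alkene between C4 and C6, and a ketene whose central carbon is C1 and whose substituted carbon is C9. Four carbons, C4, C6, C9 and C1, run in sequence along this chain, and the two ends of that run, C4 and C1, carry no bond to each other in the reactant. C4-C1 forms, joining the alkene end to the central ketene carbon. C9-C1 drops to a single bond, C9-C6 rises to a double bond, and C6-C4 drops to a single bond. The product is a cyclobutenone, a ring of four carbons that is new in the molecule: C1 is now a ring ketone carbon, and C4 is a saturated ring carbon bearing its hydrogen and the imine carbon as a substituent.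

Gas phase, electronic energies, barriers from the minimum at the reactant end of the path; the geometries come from B3LYP-D3(BJ)/def2-SVP. This step's barrier is 25.2 kcal/mol at B3LYP/def2-SVP and 24.9 kcal/mol at B3LYP-D3(BJ)/def2-SVP: it moves by -0.3 kcal/mol. The 388 steps of its class computed alike show -0.5 kcal/mol in the median for that change, eight of ten between -1.2 kcal/mol and +0.1 kcal/mol: this step lies inside that span. A small median move, -0.5 kcal/mol: the allowance is what to mind; what carries over to a next step computed alike is the barrier at B3LYP/def2-SVP plus the class's median, with an allowance of 0.7 kcal/mol, as an estimate of the barrier at B3LYP-D3(BJ)/def2-SVP: eight of ten or more of the counted steps lay inside. Taken as it is, this step's barrier at B3LYP/def2-SVP misses the one at B3LYP-D3(BJ)/def2-SVP by 0.3 kcal/mol; the class's median added gives a sum of 24.7 kcal/mol, 0.2 kcal/mol away: within the allowance. The 388 steps counted include this step.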